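`CC[N:7]=[N+:6]=[N-:3].c1coc([C:8]#[CH:5])n1>>CC[n:7]1[n:6][n:3][c:8](-c2ncco2)[cH:5]1`

`CC[N:7]=[N+:6]=[N-:3].c1cc([C:8]#[CH:5])ccn1>>CC[n:7]1[n:6][n:3][c:8](-c2ccncc2)[cH:5]1`

The pair shown is made of two reactions of a single class: from left to right as drawn, a 1,3-dipolar cycloaddition of an azide to an alkyne each time.

Both the oxazol-2-yl member and the 4-pyridyl member have the same azide on the left-hand side, `CC[N:7]=[N+:6]=[N-:3]`: a chain of three nitrogens with the ethyl group on N7 and N3 at the free end. Beside it stands a terminal alkyne, in which C5 carries a hydrogen and C8 carries the group. This alkyne is `c1coc([C:8]#[CH:5])n1` in the oxazol-2-yl member and `c1cc([C:8]#[CH:5])ccn1` in the 4-pyridyl member. The right-hand side of each reaction is a single molecule, `CC[n:7]1[n:6][n:3][c:8](-c2ncco2)[cH:5]1` in the oxazol-2-yl member and `CC[n:7]1[n:6][n:3][c:8](-c2ccncc2)[cH:5]1` in the 4-pyridyl member, with a new five-membered ring of three nitrogens and two carbons. Two bonds stand there that the left-hand side does not have: N7-C5 and N3-C8. The triple bond between C5 and C8 is gone, and those two atoms remain bonded within the ring. The drawn double bonds N7-N6 and N6-N3 are gone as well, and those three nitrogens remain linked in a row within the ring. The one group that is changed is the ring on C8: oxazol-2-yl in one member, 4-pyridyl in the other. On both sides of each reaction it sits directly on C8, an atom whose bonds change.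

Which member has the lower, that is the more negative, reaction energy is said only for differences above 1.0 kcal/mol; the four numbers rest on the structures optimised at B3LYP-D3(BJ)/def2-SVP; the reaction energies compared are electronic ones, for the gas phase; both reaction energies are defined alike: the difference between the separate, relaxed molecules of the two sides, with the left-hand side subtracted.

At B3LYP/def2-SVP the oxazol-2-yl member shows a reaction energy of -73.4 kcal/mol, the 4-pyridyl member one of -71.4 kcal/mol: the oxazol-2-yl member is lower in reaction energy by 2.0 kcal/mol.

The reaction energies at B3LYP-D3(BJ)/def2-SVP are -78.4 kcal/mol (the oxazol-2-yl member) and -76.9 kcal/mol (the 4-pyridyl member); the oxazol-2-yl member's reaction energy is the lower of the two, by 1.5 kcal/mol.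

The difference, the 4-pyridyl member's reaction energy less the oxazol-2-yl member's, is what a formal exchange would cost or give: the 4-pyridyl member's reaction forwards together with the oxazol-2-yl member's backwards.

Putting B3LYP-D3(BJ)/def2-SVP in place of B3LYP/def2-SVP shifts the oxazol-2-yl member's reaction energy by -5.0 kcal/mol and the 4-pyridyl member's by -5.5 kcal/mol; the difference was +2.0 kcal/mol and becomes +1.5 kcal/mol: a change of 0.5 kcal/mol.

Within the class (420 counted pairs from 327 reactions), this change of level shifts a reaction energy by 6.4 kcal/mol and the difference within a pair by 0.5 kcal/mol, median sizes; in eight pairs out of ten the difference changes by at most 1.0 kcal/mol; a lower member can be named at B3LYP/def2-SVP in 267 pairs: at B3LYP-D3(BJ)/def2-SVP the same member is lower in 229, the other in 3, and the call is too close in 35; this pair is part of that count.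

If a further pair from the class is to be judged, take the difference as it stands at B3LYP/def2-SVP and use that value at B3LYP-D3(BJ)/def2-SVP: eight pairs out of ten stay within 1.0 kcal/mol; in 229 of the 267 ranked pairs the lower member stays the same; one reaction energy alone shifts by 6.4 kcal/mol in the median, at least double the 0.5 kcal/mol of a difference; the counts compare one setting with the other and give no verdict on either level.

This pair's own difference changes by 0.5 kcal/mol between the two settings, within the rule's 1.0 kcal/mol; the ranking is the same both times: the oxazol-2-yl member lies lower at B3LYP/def2-SVP and at B3LYP-D3(BJ)/def2-SVP.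

How often such an estimate holds was counted on some computed cases of the class; for further cases it may hold less often.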